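`C[c:9]1[nH][cH:8][c:2](N)[c:3]1O`

Let us start with the bonds. One new bond has to be made, C9-C8, and nothing in the skeleton is cut. We draw the reactant `C[c:9]1[nH][cH:8][c:2](N)[c:3]1O`: a five-membered ring with one nitrogen, C9 carrying the methyl group, C8 carrying a hydrogen, and the nitrogen joined to both of them. C3 bears the hydroxy group and C2 the amino group. When C9-C8 closes, the nitrogen, C9 and C8 make a three-membered ring, and C9, C8, C2 and C3 make a four-membered ring that shares the new bond with it. That is the product `C[C:9]12N[CH:8]1[C:2](N)=[C:3]2O`. In the drawing of the product the double bond stands between C3 and C2, and both C3-C9 and C2-C8 are drawn as single bonds.

We have a saddle point for this closure and the minima on both sides of it, all optimised at B3LYP-D3(BJ)/def2-SVP. Every other level is a single point on those structures. What we want to know is this: how high is the barrier, and how does the number change when we keep the structures and go to another level?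

Before any energy goes on the board, the convention: the level is B3LYP-D3(BJ)/def2-SVP in the gas phase and the energies are given in electronic energy, unless something else is named; a barrier is counted from the minimum at the reactant end of the path.

We take the shifts one level at a time. For the first of the two, in electronic energy in the gas phase, the change from B3LYP-D3(BJ)/def2-SVP to M06-2X/def2-TZVP//B3LYP-D3(BJ)/def2-SVP moves the barrier, counted from the minimum at the reactant end of the path, by 0.6 kcal/mol, which counts as about the same. For the second of the two, in electronic energy in the gas phase, the change from B3LYP-D3(BJ)/def2-SVP to ωB97M-V/def2-TZVP//B3LYP-D3(BJ)/def2-SVP lowers the barrier, counted from the minimum at the reactant end of the path, by 2.5 kcal/mol.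

Now the barriers themselves, in the same order of levels: keeping the structures of the saddle point and of the minima on both sides as B3LYP-D3(BJ)/def2-SVP gave them, the barrier in electronic energy above the minimum at the reactant end of the path in the gas phase is 95.3 kcal/mol at B3LYP-D3(BJ)/def2-SVP, 94.7 kcal/mol at M06-2X/def2-TZVP and 92.9 kcal/mol at ωB97M-V/def2-TZVP.

What about the energy between the two minima? We write the three values under each other. At the geometry's own level the calculation finds a reaction energy in electronic energy between the minima at the two ends of the path at B3LYP-D3(BJ)/def2-SVP in the gas phase that comes to 68.1 kcal/mol. Next on the board comes a reaction energy in electronic energy between the minima at the two ends of the path at M06-2X/def2-TZVP//B3LYP-D3(BJ)/def2-SVP in the gas phase that comes to 62.4 kcal/mol. The third line of the column holds a reaction energy in electronic energy between the minima at the two ends of the path at ωB97M-V/def2-TZVP//B3LYP-D3(BJ)/def2-SVP in the gas phase that comes to 61.8 kcal/mol.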